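On seeing the two structures, the forecaster thought of the triple bond and its two unequal ends. The step as drawn is `[CH2:6]=[N+:5]=[N-:1].C[C:2]#[C:3]C(F)F>>C[C:2]1=[C:3](C(F)F)[CH2:6][N:5]=[N:1]1`. The step drawn here, read from left to right, is a 1,3-dipolar cycloaddition of a diazo compound to an alkyne. Partner A is `[CH2:6]=[N+:5]=[N-:1]`, which bears N1, N5 and C6, and partner B is `C[C:2]#[C:3]C(F)F`, which bears C2 and C3.

What can be read before any number? C2 carries the methyl group and C3 carries the difluoromethyl group. C6-C3 and N1-C2 are the two bonds that form, and the product holds a five-membered ring. In that drawn ring, C2 and C3 are joined by a double bond, N5 and N1 by a double bond, and C6 and N5 by a single bond. Three things cannot be read from the drawing: how long the two new contacts are at the saddle point, where on the path that saddle point lies, and how high the barrier is.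

The forecaster reasoned that the difluoromethyl group would draw electron density away from C3. It concluded, probably mistakenly, that C3 would be the more electrophilic alkyne carbon and that C2, with its methyl group, would be the electron-richer one; a fluoroalkyl group usually makes the far carbon, here C2, the more electrophilic. On the forecaster's premise, the carbon end of the dipole should then attack C3. C6-C3 should therefore be the shorter contact at the transition state, and N1-C2 should be the longer. The forecaster reasoned that bending the linear triple bond would cost energy. It judged that the difluoromethyl group would pay back part of that cost. It guessed a barrier from these two considerations, counted from the pre-reaction complex. It expected a strongly exothermic step. It pictured the transition state early on the path, with both forming bonds still long.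

A prior question comes before all of these: does one saddle point lead from the complex to the ring? The path has a single stage, and the saddle point has a single imaginary frequency of 431i cm-1.

What distance does each new bond have to reach? The product holds a C6-C3 distance of 1.49 Å at the product end of the path. The optimised saddle point has a C6-C3 distance of 2.21 Å at the transition state. The forecast of 2.22 Å for C6-C3 proved 0.01 Å too long, which counts as a hit.

And the nitrogen-carbon contact? Its yardstick is an N1-C2 distance of 1.44 Å at the product end of the path. The optimised structure shows an N1-C2 distance of 2.39 Å at the transition state. The forecast of 2.50 Å for N1-C2 proved 0.11 Å too long, which counts as a hit.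

A distance tells how far apart two atoms stand, and a sceptic also wants to know how much bond exists there. The charges are IAO charges and the bond orders are of Wiberg's kind, in the IAO basis, at B3LYP-D3(BJ)/def2-SVP. The bond order of C6-C3 at the transition state, 0.30, is larger than that of N1-C2, 0.23. Which motion carries the system over the saddle point? C6-C3 makes up 66% of the stretching of the two forming bonds in the imaginary mode, and N1-C2 makes up 34% of the stretching of the two forming bonds in the imaginary mode. What of the bonds already present in the partners? The calculation assigns a bond order of 1.33 for C6-N5 at the transition state, a bond order of 2.48 for C3-C2 and a bond order of 2.31 for N5-N1.

Has charge moved from one partner to the other? Partner A has given up 0.12 e of charge at the transition state, and partner B has taken up 0.12 e of charge at the transition state. Where does it sit, atom by atom? Partner A shows C6 with a charge of -0.41 e at the reactant end of the path and C6 with a charge of -0.29 e at the transition state. It also shows N1 with a charge of -0.17 e at the reactant end of the path and N1 with a charge of -0.10 e at the transition state. Partner B shows C3 with a charge of -0.13 e at the reactant end of the path and C3 with a charge of -0.14 e at the transition state. It also shows C2 with a charge of 0.03 e at the reactant end of the path and C2 with a charge of -0.03 e at the transition state.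

How much of the way to the product have the new bonds covered? C6-C3 has covered 30% of the way to its product bond order, and N1-C2 has covered 21% of the way to its product bond order. On average the two forming bonds stand at 26% of their change in bond order. On the place of the saddle point along the path, the blind forecast that the transition state would be early holds: the transition state is early.

What remains is the energy, and a convention has to be fixed before any figure means anything: unless something else is named, barriers are counted from the complex of the two partners and given in electronic energy, in the gas phase, at ωB97M-V/def2-TZVP//B3LYP-D3(BJ)/def2-SVP. The ring comes out with a -55.7 kcal/mol reaction energy between the minima at the two ends of the path, in electronic energy at ωB97M-V/def2-TZVP//B3LYP-D3(BJ)/def2-SVP in the gas phase. How much does the height of the barrier depend on the choice of level? The barrier in electronic energy above the complex of the two partners in the gas phase, always with the saddle point and the minima on both sides as optimised at B3LYP-D3(BJ)/def2-SVP, comes to 15.4 kcal/mol at B3LYP-D3(BJ)/def2-SVP, 15.9 kcal/mol at B3LYP-D3(BJ)/def2-TZVP, 15.8 kcal/mol at M06-2X/6-311+G(d,p), 14.2 kcal/mol at PBE0-D3(BJ)/def2-SVP and 16.6 kcal/mol at ωB97M-V/def2-TZVP. The blind forecast of 16.0 kcal/mol for the barrier in electronic energy above the complex of the two partners at ωB97M-V/def2-TZVP//B3LYP-D3(BJ)/def2-SVP in the gas phase proved 0.6 kcal/mol too low, which counts as a hit.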